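The bonds to be made and broken in `c1ccc(CC[C:9][F:2])cc1.CC[SiH3:5]>>CC[SiH2:5][C@@H:9](CCc1ccccc1)[F:2]` are C9-Si5, C9-H5 and Si5-H5. As drawn, from left to right, this step is an insertion of a singlet carbene into the Si-H bond of a hydrosilane.

What are the two molecules on the left? One is `[F:2][C:9]CCc1ccccc1`, a carbene whose divalent carbon C9 carries the fluorine atom F2 and a two-carbon chain ending in a phenyl ring. The other is ethylsilane, `CC[SiH3:5]`, whose silicon atom Si5 bears three hydrogens; H5 is the one that reacts.

What stands on the right? One molecule, `CC[SiH2][C@H](F)CCc1ccccc1`, which holds every atom of the two on the left. In it the carbene carbon and the silicon atom are directly joined.

Which bonds are new, and which are gone? C9-Si5 forms, and C9-H5 forms at the same carbon. Si5-H5 breaks. The hydrogen H5 is bonded to silicon on the left and to carbon on the right.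

What does the drawing show at the reacting atoms? C9 has two bonds on the left and four on the right. On the right its four groups are all different, and the drawing gives this stereocentre one configuration. Si5 has four bonds on each side, with C9 in the place of H5.

Each reaction energy is the difference between the separate, relaxed molecules of the two sides: what the product side has, less what the reactant side has; energies, geometries and harmonic frequencies alike come from B3LYP-D3(BJ)/def2-SVP, gas phase; throughout this class two molecules become one; the free energies refer to 298.15 K and to ideal gases at 1 atm each; by the entropy term is meant minus the temperature times the step's change of entropy: plus where entropy falls, minus where it rises.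

The correction of this step is +18.4 kcal/mol: its reaction energy is -84.9 kcal/mol in electronic energy and -66.5 kcal/mol in free energy.

By itself the entropy term is +13.3 kcal/mol: of two molecules' translation and rotation only one molecule's is left in the product; the rest of the correction, +5.1 kcal/mol, is zero-point energy and thermal enthalpy.

Over 30,148 computed steps of every class in which two molecules become one (up to 28 non-hydrogen atoms), +18.1 kcal/mol is the median correction, and from +16.0 kcal/mol to +19.8 kcal/mol lie four in five; without a class to go by, the rule by the count of molecules gives the estimate: the electronic reaction energy plus 18.1 kcal/mol, with a margin of 2.1 kcal/mol. That margin comes from the classes counted, most of them cycloadditions, and does not hold for every class: many steps that join two molecules add only about 15 kcal/mol.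

+16.6 kcal/mol is the median correction of 41 counted steps of this one class; four in five of them lie from +15.4 kcal/mol to +18.3 kcal/mol; this step lies over that range.

With the class known, add 16.6 kcal/mol to a further step's electronic reaction energy to get the one in free energy, with a margin of 1.7 kcal/mol (how far that range reaches from its median: at least four in five of the counted steps stay within that margin); a margin here is on the correction alone, not on the reaction energy's own accuracy.

The rule by the count of molecules, worked on this step, gives -66.8 kcal/mol where the calculation has -66.5 kcal/mol: 0.3 kcal/mol apart, inside that rule's margin of 2.1 kcal/mol.

The class's rule on this step: -84.9 kcal/mol plus 16.6 kcal/mol gives -68.3 kcal/mol, which lies 1.8 kcal/mol from the computed -66.5 kcal/mol, outside the class's margin of 1.7 kcal/mol; of the two the rule by the count of molecules lands nearer.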